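The bonds to be made and broken are those between the labelled atoms of `c1ccc([CH:7]=[N+:6]=[N-:3])cc1.COC[CH:4]=[CH2:8]>>COC[C@@H:4]1[C@H:7](c2ccccc2)[N:6]=[N:3][CH2:8]1`. The step drawn here, read from left to right, is a 1,3-dipolar cycloaddition of a diazo compound to an alkene. Two bonds form: C7-C4 joins the diazo carbon to the inner alkene carbon, and N3-C8 joins the terminal nitrogen to the methylene end of the alkene. No bond is severed outright: C7-N6 drops to a single bond, and C4-C8 drops to a single bond. The diazo compound `[N-:3]=[N+:6]=[CH:7]c1ccccc1` is phenyldiazomethane. Its chain of C7, N6 and N3 is drawn with a formal positive charge on the central N6 and a formal negative charge on the terminal N3, which carries no substituent. C7 bears one hydrogen and the phenyl ring. The alkene `[CH2:8]=[CH:4]COC` is allyl methyl ether, with its double bond between C4 and C8. C8 bears two hydrogens. C4 bears one hydrogen and a methoxymethyl group, whose ether oxygen is separated from C4 by one methylene carbon. As drawn, the phenyl ring and the ether oxygen stay untouched, and a double bond stands between N6 and N3 on both sides of the reaction. The product `COC[C@H:4]1[CH2:8][N:3]=[N:6][C@H:7]1c1ccccc1` has a new five-membered ring of C7, N6, N3, C8 and C4, and it carries no formal charges. C7 and C4 are now adjacent stereocentres, each with its configuration as drawn, and they bear the phenyl ring and the methoxymethyl group respectively. C8 is now a ring methylene bonded to N3. On geometries from B3LYP-D3(BJ)/def2-SVP throughout: electronic energies in the gas phase, with barriers from the separated molecules. At B3LYP-D3(BJ)/def2-SVP this step's barrier is 12.3 kcal/mol, at B3LYP-D3(BJ)/def2-TZVP 14.8 kcal/mol: a move by +2.5 kcal/mol. Of its class 639 steps are computed alike: for them that move has a median of +2.9 kcal/mol, and eight of ten lie between +2.1 kcal/mol and +4.4 kcal/mol: this step lies inside that span. In eight of ten or more of these steps the class's median, added to the barrier at B3LYP-D3(BJ)/def2-SVP, gave the barrier at B3LYP-D3(BJ)/def2-TZVP to within 1.5 kcal/mol: on a next step of the class computed alike allow for that much. On this step itself 12.3 kcal/mol with the median added gives 15.2 kcal/mol, 0.4 kcal/mol from the 14.8 kcal/mol at B3LYP-D3(BJ)/def2-TZVP: within that allowance; without the median added the miss is 2.5 kcal/mol; this step is one of the 639 steps counted.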